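Let us start with what the drawing gives us. The six-membered ring `CO[c:7]1nc[cH:8][n:9][n:4]1` holds three nitrogens, and a methoxy group sits on C7. C7 stands between N4 and a second ring nitrogen. The other reacting carbon, C8, carries one hydrogen and is bonded to N9, and N9 is bonded to N4. The alkyne `[CH:6]#[C:5]CC(C)C` has two distinct ends: C5 carries an isobutyl group through its methylene carbon, and C6 carries a hydrogen.

We write the whole step on the board: `CO[c:7]1nc[cH:8][n:9][n:4]1.CC(C)C[C:5]#[CH:6]>>CO[c:7]1nc[cH:8][cH:6][c:5]1CC(C)C.[N:9]#[N:4]`. The new bonds are C7-C5 and C8-C6. C7-N4 breaks, N9-C8 breaks, and N4 and N9 leave as dinitrogen. C5 takes the ring place of N4, and C6 takes that of N9. In the product the methoxy group and the isobutyl group stand on neighbouring ring atoms.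

As drawn, from left to right, this step is a Diels-Alder reaction of a triazine or pyridazine with an alkyne in which dinitrogen leaves in the same kinetic step. From the saddle point the path followed at this level leads down to the aromatic ring and dinitrogen and passes the bicyclic adduct's geometry without stopping at a minimum.

With that path in front of us, what do we mean by the barrier of this one saddle point? How high does it stand, from which starting point do we count, and what happens to the number when we change the level on the same geometries?

We need a convention before any energy goes on the board: unless something else is named, barriers are counted from the separated molecules and given in electronic energy, in the gas phase, at ωB97M-V/def2-TZVP//B3LYP-D3(BJ)/def2-SVP. How high, then? On that count, the step has a barrier of 26.3 kcal/mol in electronic energy above the separated molecules at ωB97M-V/def2-TZVP//B3LYP-D3(BJ)/def2-SVP in the gas phase.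

Two partners have a second place to start from, the complex that they form. That zero gives us a barrier of 31.7 kcal/mol in electronic energy above the complex of the two partners at ωB97M-V/def2-TZVP//B3LYP-D3(BJ)/def2-SVP in the gas phase. How far apart do the two zeros lie at the level of the geometries? Counted from the complex of the two partners the barrier in electronic energy at B3LYP-D3(BJ)/def2-SVP in the gas phase is 7.6 kcal/mol higher than counted from the separated molecules. One caution: in a basis of this size each partner borrows the other's basis functions once the two are close, which lowers the complex and the transition state by a few kcal/mol against the separated molecules (basis-set superposition).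

Now we leave the zero alone and keep the geometries as they are. What does each level make of the same saddle point? The barrier in electronic energy above the separated molecules in the gas phase, always with the saddle point and the minima on both sides as optimised at B3LYP-D3(BJ)/def2-SVP, comes to 22.0 kcal/mol at B3LYP-D3(BJ)/def2-SVP, 26.9 kcal/mol at M06-2X/def2-TZVP, 26.9 kcal/mol at ωB97X-D/6-311+G(d,p), 28.7 kcal/mol at ωB97X-D/def2-TZVP and 26.3 kcal/mol at ωB97M-V/def2-TZVP.

Let us take the shifts one at a time. Here, set against B3LYP-D3(BJ)/def2-SVP, M06-2X/def2-TZVP//B3LYP-D3(BJ)/def2-SVP raises the barrier, counted from the separated molecules, by 4.9 kcal/mol; both barriers are in electronic energy in the gas phase. Then, set against B3LYP-D3(BJ)/def2-SVP, ωB97X-D/6-311+G(d,p)//B3LYP-D3(BJ)/def2-SVP raises the barrier, counted from the separated molecules, by 4.9 kcal/mol; both barriers are in electronic energy in the gas phase. Alongside those, set against B3LYP-D3(BJ)/def2-SVP, ωB97X-D/def2-TZVP//B3LYP-D3(BJ)/def2-SVP raises the barrier, counted from the separated molecules, by 6.7 kcal/mol; both barriers are in electronic energy in the gas phase.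

Where does the step lead once the ring and dinitrogen have formed? The calculation gives a reaction energy that comes to -95.0 kcal/mol in electronic energy between the minima at the two ends of the path at ωB97M-V/def2-TZVP//B3LYP-D3(BJ)/def2-SVP in the gas phase. The path also has a reaction energy that comes to -92.3 kcal/mol in electronic energy between the minima at the two ends of the path at B3LYP-D3(BJ)/def2-SVP in the gas phase.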